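Start with what is drawn: `FC(F)[C:8]#[N+:5][S-:6].C[C:4](C)=[CH:3]OC(F)(F)F>>C[C:4]1(C)[S:6][N:5]=[C:8](C(F)F)[C@H:3]1OC(F)(F)F`. One partner, `FC(F)[C:8]#[N+:5][S-:6]`, is a nitrile sulfide, a short chain of C8, N5 and S6 with a formal plus charge on N5 and a formal minus charge on S6. C8 carries a difluoromethyl group. The other partner, `C[C:4](C)=[CH:3]OC(F)(F)F`, is an alkene: C3 has one hydrogen and a trifluoromethoxy group, and C4 has two methyl groups. Two bonds form: C8-C3 and S6-C4. In the same step C3-C4 drops to a single bond. C8-N5 is drawn triple in the reactant and double in the product. The product `CC1(C)SN=C(C(F)F)[C@H]1OC(F)(F)F` is a five-membered ring with sulfur and nitrogen side by side.

The other member of the pair is `[CH:8]#[N+:5][S-:6]` with the same alkene. It has hydrogen on C8 in place of the difluoromethyl group. The group that varies therefore sits directly on an atom that gains a new bond.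

From these structures the forecaster reasoned that the alkene would supply electrons from its filled pi orbital to the empty orbital of the nitrile sulfide. It reasoned that a difluoromethyl group on C8 would lower that empty orbital, which should strengthen the interaction. It expected the trifluoromethoxy group to blunt the donor power of the alkene. The forecaster expected a penalty as well: the size of the group at C8 should cost something, and the nitrile sulfide should have to bend further out of line. The forecaster judged that the hydrogen member would escape this penalty. The forecaster concluded that the difluoromethyl member would have the lower barrier and that the penalty would eat into the gap.

The level is ωB97M-V/def2-TZVP//B3LYP-D3(BJ)/def2-SVP in the gas phase and the energies are given in electronic energy, unless something else is named; a barrier is counted from the separated molecules. On the order of the two members, the blind forecast that the difluoromethyl member would have the lower barrier holds: the barrier in electronic energy above the separated molecules at ωB97M-V/def2-TZVP//B3LYP-D3(BJ)/def2-SVP in the gas phase for the difluoromethyl member, 9.7 kcal/mol, is lower than that for the hydrogen member, 13.2 kcal/mol. The blind forecast of 1.5 kcal/mol for the gap by which the difluoromethyl member would lie below the other, both barriers taken in electronic energy above the separated molecules at ωB97M-V/def2-TZVP//B3LYP-D3(BJ)/def2-SVP in the gas phase, came out 2.0 kcal/mol too small, which counts as a hit. Stated from one member to the other, the barrier in electronic energy above the separated molecules at ωB97M-V/def2-TZVP//B3LYP-D3(BJ)/def2-SVP in the gas phase of the difluoromethyl member lies 3.5 kcal/mol below that of the hydrogen member.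

Next come the two transition states. The charges are IAO charges and the bond orders are of Wiberg's kind, in the IAO basis, at B3LYP-D3(BJ)/def2-SVP. The transition state is early in both members. The atom to ask about is C8, the one that carries the varied group: the charge on C8 at the transition state of the hydrogen member, -0.04 e, is more negative than that at the transition state of the difluoromethyl member, 0.07 e. S6 is the partner of C4 in the other new bond. On S6 the hydrogen member has a charge of -0.01 e on S6 at the transition state of the hydrogen member, and the difluoromethyl member has a charge of 0.01 e on S6 at the transition state of the difluoromethyl member. The two members are about the same in the share of its change in bond order that C8-C3 has made, the share of its change in bond order that S6-C4 has made, the charge on C3 and the charge on C4, all at the transition state.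

Now to where the step ends, at the ring: the reaction energy in electronic energy between the separate, relaxed molecules of the two sides at ωB97M-V/def2-TZVP//B3LYP-D3(BJ)/def2-SVP in the gas phase for the hydrogen member, -49.8 kcal/mol, is higher than that for the difluoromethyl member, -56.8 kcal/mol. The level that gave the geometries has its own pair of barriers: the barrier in electronic energy above the separated molecules at B3LYP-D3(BJ)/def2-SVP in the gas phase for the difluoromethyl member, 4.3 kcal/mol, is lower than that for the hydrogen member, 8.3 kcal/mol.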